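Which bonds have to be made and broken between the labelled atoms of `COC(=O)[N-:7][N+:1](C)=[CH2:6].FC(F)(F)[C:2]#[CH:3]>>COC(=O)[N:7]1[N:1](C)[CH2:6][CH:3]=[C:2]1C(F)(F)F`?

The step drawn here, read from left to right, is a 1,3-dipolar cycloaddition of an azomethine imine to an alkyne.

Two bonds form, C6-C3 and N7-C2, and each joins an atom of one molecule to an atom of the other. No bond is lost altogether. C6-N1 drops to a single bond, and C3-C2, a triple bond on the reactant side, is a double bond on the product side.

What are the two molecules on the reactant side? One is an open chain of three reacting centres. C6 is a methylene end, N1 in the middle bears a methyl group and the positive formal charge, and N7 at the other end bears the negative formal charge and an ester group, a methoxycarbonyl unit bound through its carbonyl carbon. The other molecule is a terminal alkyne, with a hydrogen on C3 and a trifluoromethyl group on C2.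

Which end meets which? The methylene carbon C6 takes C3, the alkyne carbon with the hydrogen. N7, with its ester group, takes C2, the alkyne carbon with the trifluoromethyl group.

What stands on the product side? One molecule stands there, a five-membered ring of N7, N1, C6, C3 and C2, and it carries no formal charge.

A single level serves throughout, B3LYP-D3(BJ)/def2-SVP in the gas phase, for geometries and harmonic frequencies too; throughout this class two molecules become one; both reaction energies are taken between the separate, relaxed molecules of the two sides, the reactant side's energy being taken off the product side's.

The correction of this step is +4.1 kcal/mol: its reaction energy is -70.4 kcal/mol in electronic energy and -66.3 kcal/mol with zero-point energy.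

The correction is a change in zero-point energy, the energy that every vibration keeps even at absolute zero: one molecule made from two has more vibrations than the two had together.

Taking every class together, over 22,029 computed steps in which two molecules become one, none larger than 28 non-hydrogen atoms, the middle one of the corrections is +4.5 kcal/mol; four in five stay between +3.4 kcal/mol and +5.6 kcal/mol; for a similar step of a class not counted here: add 4.5 kcal/mol to its electronic reaction energy; margin 1.1 kcal/mol. That count is mostly of cycloadditions, though, and a whole class of any kind can lie outside its margin.

For the 137 steps counted in this class alone the correction has a median of +4.4 kcal/mol and spans +4.0 kcal/mol to +4.7 kcal/mol in four cases of five; this step lies inside that range.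

The reaction energy with zero-point energy of a further step of this class is estimated by its electronic reaction energy plus 4.4 kcal/mol, the margin being 0.4 kcal/mol, that range's farthest reach from its median; it is the correction's spread that the margin measures: how accurate the reaction energy is at this level is another matter.

On this step the coarser rule gives -65.9 kcal/mol against -66.3 kcal/mol computed: 0.4 kcal/mol apart, inside the coarser rule's margin of 1.1 kcal/mol.

Worked with the class's median, -70.4 kcal/mol plus 4.4 kcal/mol comes to -66.0 kcal/mol, 0.3 kcal/mol from the computed -66.3 kcal/mol, inside the class's margin of 0.4 kcal/mol; here the class's rule comes nearer.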